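I read the groups straight off the drawing: `CC[C:5](C(=[OH+])/[CH:8]=[CH:9]/CC)=[CH2:3]>>CC[C+:5]1C(O)=[CH:8][C@H:9](CC)[CH2:3]1`. C3 is a methylene end, double-bonded to C5. C5 carries an ethyl group. C9 carries an ethyl group and one hydrogen, and it is double-bonded to C8. Between C5 and C8 stands the carbon of the protonated carbonyl group, and its oxygen holds the formal positive charge. As drawn, from left to right, this step is a Nazarov cyclisation.

Now I list the changes. C3-C9 forms. C3-C5 drops to a single bond. C8-C9 drops to a single bond. The product holds a five-membered ring. In it the formal positive charge stands on C5, and the oxygen is a hydroxyl group. The carbon bearing that hydroxyl group is double-bonded to C8.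

That leaves me with open questions. How long is the new bond at the saddle point? The optimised structure has C3-C9 at 2.13 Å at the transition state. I set that beside C3-C9 at 1.54 Å at the product end of the path.

How far has each bond changed? I need my terms for that: the bond orders are of Wiberg's kind, in the IAO basis and the charges are IAO charges, at B3LYP-D3(BJ)/def2-SVP. At the saddle point I read a C3-C9 bond order of 0.42 at the transition state, beside a C3-C5 bond order of 1.44 and a C8-C9 bond order of 1.34. C3-C9 has made 40% of its change in bond order. I place the structure on the path next. This is a central transition state.

What do the two ends of the new bond carry? I take C3 now: -0.19 e on C3 at the reactant end of the path, then -0.22 e on C3 at the transition state. I take C9 next: 0.03 e on C9 at the reactant end of the path, then 0.00 e on C9 at the transition state.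

Does the path pause anywhere between its ends? The path has a single stage.

Now I turn to the energy. For this, the level is ωB97X-D/def2-SVP//B3LYP-D3(BJ)/def2-SVP in the gas phase and the energies are given in electronic energy, unless something else is named; a barrier is counted from the reactant at its lowest located minimum. How high is the climb? The calculation gives a barrier of 17.8 kcal/mol in electronic energy above the reactant at its lowest located minimum at ωB97X-D/def2-SVP//B3LYP-D3(BJ)/def2-SVP in the gas phase. Where does the step end? The computed end point is a reaction energy of -8.8 kcal/mol in electronic energy between the separate, relaxed molecules of the two sides at ωB97X-D/def2-SVP//B3LYP-D3(BJ)/def2-SVP in the gas phase.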